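`CC(C)[C:4](=[O:3])[CH2:5][Si:9](C)(C)C`

A trimethylsilyl group sits on the methylene carbon C5, and C5 stands next to the carbonyl carbon C4, which bears an isopropyl group, in the reactant `CC(C)[C:4](=[O:3])[CH2:5][Si:9](C)(C)C`; the product as drawn is `CC(C)[C:4]([O:3][Si:9](C)(C)C)=[CH2:5]`. As drawn, from left to right, this step is a 1,3-shift of a silyl group from carbon to oxygen. The reactant is a ketone with silicon on the carbon next to the carbonyl group. C4 holds O3 by a double bond, and O3 has no other partner. C5 carries two hydrogens and is bonded to C4 and to the silicon atom Si9, whose remaining three bonds go to methyl groups. The product is a silyl enol ether. On the product side, Si9-O3 is the new bond and Si9-C5 is lost. C4-O3 drops to a single bond, and C5-C4 rises to a double bond. O3 now links C4 to Si9, and the neighbours of Si9 are O3 and the three methyl groups. C5 has become a methylene end, bonded to two hydrogens and to C4. C4 is an alkene carbon that bears O3, the isopropyl group and C5. Each reaction energy is taken between the reactant and the product, each at its lowest located minimum; both levels are run on one set of geometries, from B3LYP-D3(BJ)/def2-SVP; electronic energies in the gas phase are used throughout. This step's reaction energy is -8.8 kcal/mol at B3LYP/def2-SVP and -7.6 kcal/mol at B3LYP-D3(BJ)/def2-SVP; the shift is +1.2 kcal/mol. For this class (203 counted steps), the same change of level shifts the reaction energy by +1.4 kcal/mol in the median, by +0.2 kcal/mol to +2.8 kcal/mol in eight of ten; this step is among those counted and lies inside that span. For a further step of this class, the class's rule gives its reaction energy at B3LYP-D3(BJ)/def2-SVP as the one at B3LYP/def2-SVP plus 1.4 kcal/mol, give or take 1.4 kcal/mol (how far the span above reaches from its median); such a margin covers the move from one level to the other and says nothing of the error left at the second. This step by the rule: -8.8 kcal/mol plus 1.4 kcal/mol comes to -7.4 kcal/mol; the calculation at B3LYP-D3(BJ)/def2-SVP has -7.6 kcal/mol, 0.2 kcal/mol away, inside the margin.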